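`[Au+:6]<-1(<-[C:7]2N(C(C)C)C=CN2C(C)C)<-[C:3](#[C:4]1C)c1cccc(SC[C@@H]([OH:2])Cn2c3ccccc3cc2)c1[OH:1]`

The benzene ring, the sulfur atom on it, the chain with its hydroxyl group O2, the indole at the end of that chain and the carbene carbon C7 on gold stay the same on both sides of the step.

`[Au+:6]<-1(<-[C:7]2N(C(C)C)C=CN2C(C)C)<-[C:3](#[C:4]1C)c1cccc(SC[C@@H]([OH:2])Cn2c3ccccc3cc2)c1[OH:1]>>[Au:6](<-[C:7]1N(C(C)C)C=CN1C(C)C)[c:3]1[c:4]([oH+:1]c2c(SC[C@H](Cn3c4ccccc4cc3)[OH:2])cccc12)C`

The source of both energies and geometries is the neural network potential OrbMol v2. At the start Au6 carries a diisopropyl imidazolylidene carbene. The same gold holds C3 and C4 of an alkyne side-on, and C4 carries a methyl group. C3 is bonded to the benzene ring, and the ring carbon beside that position carries the hydroxyl oxygen O1 with its hydrogen H1. The sulfur atom sits on the other side of that oxygen-bearing carbon. As the drawing has it, C4-O1 forms, and Au6-C4 breaks. What happens here is the closure of a five-membered ring by a neighbouring heteroatom on a gold-bound alkyne. In the end structure the ring runs through O1, C4, C3 and the aromatic carbons between them, gold is bonded to C3 alone, and O1 is a charged ring oxygen that carries H1. The system is a cation with one charge, computed without a counterion.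

The drawing leaves the timing of the step open. How far apart are C4 and O1 at the transition state, and how much contact does gold keep with C4 by then? At the saddle point C4-O1 is 2.07 Å, after the step 1.48 Å. At the saddle point Au6-C4 measures 2.79 Å; it is 2.24 Å before the step and 3.04 Å after the step. What happens to the link from gold to C3, and to the alkyne itself? Au6-C3 goes from 2.18 Å through 2.08 Å in the transition state to 2.05 Å. C3-C4 passes from 1.23 Å through 1.27 Å at the saddle to 1.33 Å. How does gold swing on C3 as it leaves the side-on hold? The angle Au6-C3-C4 is 76° before the step, 111° at the saddle and 127° after the step. Does the carbene stay opposite C3 on gold? The angle C7-Au6-C3 is 178° in the transition structure and 179° after the step. The drawing keeps H1 on O1, while O2 hangs on the chain on the far side of the sulfur atom. Does H1 come near O2 during the step? Before the step the contact H1···O2 is 2.3 Å, at the transition state 1.7 Å, after the step 1.3 Å.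

What does the step cost, and where does it end? OrbMol v2 approximates ωB97M-V/def2-TZVPD, and a small network taught at that level on similar steps corrected its electronic energies. Zero-point energy is left out of the electronic energies. The zero is the first minimum, with gas-phase electronic energy. The step has a barrier of 9.6 kcal/mol. A single initial conformer underlies the barrier. The second minimum sits 2.7 kcal/mol above the first, and the profile also holds a barrier of 6.9 kcal/mol for the way back.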